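Groups at the reacting atoms first, read straight off the drawing: `C/[CH:4]=[CH:9]/[CH:1]=[CH:7]/CO.N#C[C:2]#[CH:8]>>C[C@@H:4]1[CH:9]=[CH:1][C@H:7](CO)[CH:8]=[C:2]1C#N`. The step drawn here, read from left to right, is a Diels-Alder reaction with an alkyne as the dienophile.

The left-hand molecule is an open-chain diene with four reacting carbons in a row, C4, C9, C1 and C7, and its two double bonds, C4-C9 and C1-C7, are both drawn trans. Its two ends carry different groups: C4 holds a methyl group and one hydrogen, and C7 holds a hydroxymethyl group and one hydrogen. The inner carbons C9 and C1 hold one hydrogen each and are joined by a single bond. The hydroxyl oxygen sits on the methylene carbon attached to C7, outside the reacting atoms.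

The partner is a short alkyne with two reacting carbons joined by the triple bond C2-C8. C2 holds the cyano group and C8 holds one hydrogen.

Two bonds form, C4-C2 and C7-C8: the methyl-bearing end of the diene joins the cyano-bearing alkyne carbon, and the hydroxymethyl-bearing end joins the alkyne carbon with the hydrogen. C4-C9 drops to a single bond, C1-C7 drops to a single bond, and C9-C1 rises to a double bond. C2-C8 is a triple bond as drawn and a double bond in the product. At the saddle point, the reacting atoms form a ring of six atoms.

New in the product is a six-membered carbon ring holding two double bonds, with C4 and C7 now drawn as stereocentres.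

Gas phase, electronic energies, barriers from the separated molecules; the geometries come from B3LYP-D3(BJ)/def2-SVP. This step's barrier reads 18.9 kcal/mol at B3LYP/def2-SVP and 10.3 kcal/mol at B3LYP-D3(BJ)/def2-SVP, a move by -8.6 kcal/mol. For that change the class's median is -8.5 kcal/mol over 78 steps computed alike; eight of ten lie between -9.8 kcal/mol and -7.3 kcal/mol; this step lies inside that span. What to allow for on a next step of this class computed alike: 1.3 kcal/mol around the barrier at B3LYP/def2-SVP with the class's median added, as in eight of ten or more of these steps. This step's own sum, 10.4 kcal/mol, misses its barrier at B3LYP-D3(BJ)/def2-SVP by 0.1 kcal/mol: within the allowance; taken as it is, the barrier at B3LYP/def2-SVP misses that at B3LYP-D3(BJ)/def2-SVP by 8.6 kcal/mol; this step is one of the 78 steps counted. This step's barrier is better taken from ωB97M-V/def2-TZVP, which on the same geometries gives 18.3 kcal/mol.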